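The bonds to make and break can be read off the scheme `CC(C)/[CH:7]=[S+:2]/[O-:6].C/[CH:1]=[CH:9]/OC(F)(F)F>>CC(C)[C@@H:7]1[S:2][O:6][C@@H:9](OC(F)(F)F)[C@@H:1]1C`. C7-C1 forms and O6-C9 forms. C7-S2 drops to a single bond, and C1-C9 drops to a single bond. S2-O6 is drawn single on both sides of the arrow. Nothing is cut outright, so no fragment leaves: every heavy atom of both starting materials stays in the product.

Take the left-hand molecule first. In `CC(C)/[CH:7]=[S+:2]/[O-:6]`, C7 carries an isopropyl group and one hydrogen and is double-bonded to S2, and S2 carries O6. As drawn, S2 bears a plus charge and O6 a minus charge. The right-hand molecule, `C/[CH:1]=[CH:9]/OC(F)(F)F`, has one carbon-carbon double bond: C1 carries a methyl group, and C9 carries the trifluoromethoxy group through its oxygen.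

Now join the ends. C7 is bonded to C1 in the product, and O6 is bonded to C9, so a ring closes. The product `CC(C)[C@@H:7]1[S:2][O:6][C@@H:9](OC(F)(F)F)[C@@H:1]1C` has a ring of five atoms, in the order C7, S2, O6, C9, C1. Three ring atoms come from the left-hand molecule and two from the right-hand one. The carbon with the isopropyl group now stands next to the carbon with the methyl group, and C9 holds two oxygens, O6 and the oxygen of the trifluoromethoxy group. S2 and O6 carry no formal charge as drawn in the product, and all three ring carbons are drawn with defined stereochemistry.

Both new bonds belong to the same step. At the saddle point the reacting atoms form a ring of five atoms, and the shape is endo. Endo and exo go by the alkene's methyl group here, and not by its ether group. How high is that pass?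

Each number in a solvent rests on single points at the gas-phase geometries, in electronic energy at B3LYP-D3(BJ)/def2-SVP, and is set against the gas phase; the barrier is counted from the complex of the two partners; up to 0.5 kcal/mol counts as about the same. The calculation gives this step a barrier of 17.4 kcal/mol in the gas phase. For acetonitrile, the conductor-like model leaves the barrier unchanged to the tenth of a kcal/mol; SMD lowers it by 0.4 kcal/mol: both count as about the same as in the gas phase. For toluene, the conductor-like model leaves the barrier unchanged to the tenth of a kcal/mol; SMD leaves it unchanged to the tenth of a kcal/mol: both count as about the same as in the gas phase. Acetonitrile and toluene leave the barrier about where the other does, 0.0 kcal/mol apart, both in the conductor-like model. By charge is meant the IAO charge. The labelled atoms are C7, S2 and O6 of the left-hand molecule and C1 and C9 of the right-hand one; at them C7-C1 forms, O6-C9 forms, C7-S2 drops to a single bond and C1-C9 drops to a single bond. At the transition state the labelled atoms bear 0.27 e less charge, signs aside, than at the reactant end of the path. Take 100 steps computed alike whose labelled atoms bear over 0.10 e less charge, signs aside, at the transition state: acetonitrile in the conductor-like model lowers the barrier in 31 of them, leaves it about the same in 35 and raises it in 34; this step is among the 35 with about the same barrier; in SMD acetonitrile leaves this step's barrier about the same.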